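Bonds first. In `C/[CH:3]=[CH:7]/[CH:8]=[CH2:9].COC(OC)[CH:1]=[O:5]>>COC(OC)[C@H:1]1[C@H:3](C)[CH:7]=[CH:8][CH2:9][O:5]1` C3-C1 forms and C9-O5 forms, both in the same step. Around them the drawing rearranges: C3-C7 drops to a single bond, C8-C9 drops to a single bond, C1-O5 drops to a single bond, and C7-C8 rises to a double bond. The new ring holds C1, C3, C7, C8, C9 and O5. I count six atoms.

Now the change. I keep the aldehyde `COC([CH:1]=[O:5])OC` and swap one group on the diene. The methyl member carries `C/[CH:3]=[CH:7]/[CH:8]=[CH2:9]`. The fluoro member carries `F/[CH:3]=[CH:7]/[CH:8]=[CH2:9]`. The group that varies sits on C3. C3 is one end of the new C3-C1 bond, so the change stands right on a reacting atom. C9 is the other end of the diene, with C7 and C8 between.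

That gives me my questions. What does one group on C3 do to the barrier? What happens at C3-C1, on that very atom? What happens at C9-O5, at the other end? Where does each member end up?

The barrier comes next. The level is ωB97M-V/def2-TZVP//B3LYP-D3(BJ)/def2-SVP in the gas phase, the energies are given in electronic energy and a barrier is counted from the separated molecules, unless something else is named. For this pair, the calculation finds that from the methyl member to the fluoro member the barrier in electronic energy above the separated molecules at ωB97M-V/def2-TZVP//B3LYP-D3(BJ)/def2-SVP in the gas phase goes down by 1.9 kcal/mol, from 24.6 kcal/mol to 22.7 kcal/mol.

Now the transition states, one member at a time. The methyl member has an exo transition state, with the reacting atoms in a ring of six atoms. The fluoro member has an exo transition state, with the reacting atoms in a ring of six atoms.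

I need a measure for the bonds. The bond orders are of Wiberg's kind, in the IAO basis, at B3LYP-D3(BJ)/def2-SVP. I start with C3-C1, on the atom that carries the group. How far has it come in each member? Then C9-O5: how far has that one come? And how evenly do the two move? Side by side, the two members are about the same in the mean share of their change in bond order that the two forming bonds have made, the share of its change in bond order that C3-C1 has made, the share of its change in bond order that C9-O5 has made and the synchronicity, all at the transition state.

Then the end of the path. The methyl member ends in `COC(OC)[C@@H]1OCC=C[C@H]1C`, the fluoro member in `COC(OC)[C@H]1OCC=C[C@@H]1F`. Computed from end to end, the reaction energy in electronic energy between the separate, relaxed molecules of the two sides at ωB97M-V/def2-TZVP//B3LYP-D3(BJ)/def2-SVP in the gas phase for the methyl member, -28.7 kcal/mol, and that for the fluoro member, -29.2 kcal/mol, are about the same.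

One check remains: the barrier at the level of the geometries. In that calculation, the barrier in electronic energy above the separated molecules at B3LYP-D3(BJ)/def2-SVP in the gas phase for the methyl member, 17.4 kcal/mol, is higher than that for the fluoro member, 15.7 kcal/mol.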